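What could the forecaster see? Two drawn molecules, the two bonds that change, the level and the medium. What not? Any number from the calculation. I start where it started.

I read the structures. Partner A is `CC[O-:5]`, which bears O5, and partner B is `CC(C)(C)[CH2:6][Br:4]`, which bears Br4 and C6. O5 carries the formal negative charge. C6 is a methylene carbon. On one side it bears Br4, on the other a quaternary carbon with three methyl groups. The whole reaction is `CC[O-:5].CC(C)(C)[CH2:6][Br:4]>>CC[O:5][CH2:6]C(C)(C)C.[Br-:4]`. O5-C6 forms. C6-Br4 breaks. Bromide goes out with the charge.

Now the forecaster's line of thought. The forecaster pictured a substitution in which O5 should come in opposite to Br4. It reasoned that a primary carbon would by itself take such an attack readily. It argued that the three methyl groups on the neighbouring carbon would stand in the way of the incoming oxygen, so the barrier should lie above that of an ordinary primary bromide. It thought that a strong alkoxide and a good leaving group would keep the reaction feasible but slow. The breaking bond was expected to be stretched at the saddle point. The forecaster assumed that the oxygen would have to come close before bromide could leave. It judged the reaction to be fairly exothermic as well, and it concluded that the transition state should be central.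

On to the calculation. I take the geometry before anything else. What kind of path is it? I note that the path has a single stage. The saddle point carries a single imaginary frequency of 320i cm-1. How does that mode divide between the two bonds? In it, O5-C6 makes up 61% of the stretching of the two forming and breaking bonds in the imaginary mode, and C6-Br4 makes up 39% of the stretching of the two forming and breaking bonds in the imaginary mode. The line of attack is bent, with an angle O5-C6-Br4 of 144° at the transition state.

Now the new bond. The optimised saddle point has an O5-C6 distance of 2.39 Å at the transition state. For scale, the ether ends with an O5-C6 distance of 1.42 Å at the product end of the path. On this length, the blind forecast of 2.05 Å for O5-C6 at the transition state was 0.34 Å too short.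

Next, the bond to bromine. It starts from a C6-Br4 distance of 2.00 Å at the reactant end of the path. At the top of the path I find a C6-Br4 distance of 2.44 Å at the transition state. The forecast of 2.45 Å for C6-Br4 was 0.01 Å too long, which counts as a hit.

Now the energy. I fix the convention once: what follows is enthalpy at ωB97M-V/def2-TZVP on geometries from B3LYP-D3(BJ)/ma-def2-SVP (with p functions on hydrogen) in a conductor-like polarizable continuum model of acetonitrile wherever nothing else is named, with each barrier counted from the separated molecules; the geometries were optimised in that medium too. How much does the choice of functional move the answer? I check, and keeping the structures of the saddle point and of the minima on both sides as B3LYP-D3(BJ)/ma-def2-SVP (with p functions on hydrogen) gave them, the barrier in enthalpy above the separated molecules in a conductor-like polarizable continuum model of acetonitrile is 10.3 kcal/mol at B3LYP-D3(BJ)/ma-def2-SVP (with p functions on hydrogen), 7.6 kcal/mol at B3LYP-D3(BJ)/def2-TZVP, 10.4 kcal/mol at PBE0-D3(BJ)/def2-TZVP, 12.5 kcal/mol at ωB97X-D/def2-TZVP and 11.1 kcal/mol at ωB97M-V/def2-TZVP. The continuum matters too: going from the gas phase to a conductor-like polarizable continuum model of acetonitrile at B3LYP-D3(BJ)/ma-def2-SVP (with p functions on hydrogen), both on the geometries optimised in a conductor-like polarizable continuum model of acetonitrile, in electronic energy, raises the barrier, counted from the separated molecules, by 22.4 kcal/mol. The other side of the reaction gives a reaction energy in enthalpy between the separate, relaxed molecules of the two sides at ωB97M-V/def2-TZVP//B3LYP-D3(BJ)/ma-def2-SVP (with p functions on hydrogen) in a conductor-like polarizable continuum model of acetonitrile that comes to -52.4 kcal/mol. The climb I commit to is a barrier of 11.1 kcal/mol in enthalpy above the separated molecules at ωB97M-V/def2-TZVP//B3LYP-D3(BJ)/ma-def2-SVP (with p functions on hydrogen) in a conductor-like polarizable continuum model of acetonitrile. Set against that number, the blind forecast of 27.0 kcal/mol for the barrier in enthalpy above the separated molecules at ωB97M-V/def2-TZVP//B3LYP-D3(BJ)/ma-def2-SVP (with p functions on hydrogen) in a conductor-like polarizable continuum model of acetonitrile was 15.9 kcal/mol too high.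

One question is left. How far have the electrons moved at the saddle point? A word on definitions: the bond orders are of Wiberg's kind, in the IAO basis and the charges are IAO charges, at B3LYP-D3(BJ)/ma-def2-SVP (with p functions on hydrogen). I go through the bond orders. The structure shows an O5-C6 bond order of 0.26 at the transition state and a C6-Br4 bond order of 0.52. As progress, O5-C6 has covered 27% of the way to its product bond order, and C6-Br4 has covered 45% of the way to its product bond order. Averaged, the two forming and breaking bonds have made 36% of their change in bond order on average. Then the charges, atom by atom. The oxygen goes from O5 with a charge of -1.02 e at the reactant end of the path to O5 with a charge of -0.83 e at the transition state. The bromine goes from Br4 with a charge of -0.15 e at the reactant end of the path to Br4 with a charge of -0.58 e at the transition state. Between the molecules, partner A has given up 0.22 e of charge at the transition state. As for where the saddle point lies along the path, the blind forecast that the transition state would be central does not hold: this is an early transition state.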